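`COC(=O)[N-:6]/[N+:8](C)=[N:4]/C.C[CH:3]=[CH2:5]`

N4-C5 and N6-C3 are the two bonds to be made in `COC(=O)[N-:6]/[N+:8](C)=[N:4]/C.C[CH:3]=[CH2:5]>>COC(=O)[N:6]1[N:8](C)[N:4](C)[CH2:5][C@@H:3]1C`.

As drawn, from left to right, this step is a 1,3-dipolar cycloaddition of an azimine to an alkene.

What does the azimine bring to them? In `C/[N:4]=[N+:8](\C)[N-:6]C(=O)OC` three nitrogens form an open chain. N6 at one end carries the formal negative charge and the methoxycarbonyl group. N8 in the middle carries the formal positive charge and a methyl group. N4 at the other end carries a methyl group and is joined to N8 by a double bond.

What does the alkene bring? In `[CH2:5]=[CH:3]C`, C3 bears a methyl group and one hydrogen, and C5 is the methylene end of the double bond to C3.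

Which end meets which? N4 is joined to C5, and N6 is joined to C3. N4-N8 drops to a single bond, and C5-C3 drops to a single bond.

What is new in the product? `COC(=O)[N:6]1[C@@H:3](C)[CH2:5][N:4](C)[N:8]1C` has a five-membered ring of three nitrogens and two carbons, and its formal charges are gone. Each nitrogen now has three single bonds, and C3 is a stereocentre.

What shape does the saddle point take? There the five reacting atoms form a ring, endo with methyl as the reference group.

Measured from the separated molecules, the two barriers share one level, B3LYP-D3(BJ)/def2-SVP, which also gave geometries and harmonic frequencies; each gas counts as ideal, 1 atm, 298.15 K; in this class two molecules meet at the saddle point.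

The Gibbs free energy of activation is the electronic barrier plus the changes in zero-point energy and thermal enthalpy, plus the entropy term, which is minus the temperature times the change in entropy.

+15.0 kcal/mol: that is the correction of this step, whose barrier is 5.8 kcal/mol in electronic energy and 20.8 kcal/mol in free energy.

By itself the entropy term is +14.2 kcal/mol: two molecules that moved freely are one unit at the saddle point, and that motion is now vibration.

198 steps of the class are counted: their median correction is +15.4 kcal/mol, and four of five run from +14.1 kcal/mol to +16.4 kcal/mol; this step's correction lies inside that range.

With only the electronic barrier of a further step in hand: add 15.4 kcal/mol, keep 1.3 kcal/mol as margin; at least four of five counted steps lay inside.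

The rule's answer for this step is 21.2 kcal/mol, the calculated barrier 20.8 kcal/mol; they part by 0.4 kcal/mol: inside the margin.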